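In the step `COC[C:8]1=[CH:7][O:4][C:5]1(C)C>>COC[C:8]([CH:7]=[O:4])=[C:5](C)C`, the one bond that has to break is O4-C5, and no new bond has to form. As drawn, from left to right, this step is a four-electron ring opening of a 2H-oxete. The reactant `COC[C:8]1=[CH:7][O:4][C:5]1(C)C` holds a four-membered ring of O4, C5, C8 and C7. C5 carries two methyl groups, C7 carries one hydrogen, and C8 carries a methoxymethyl group and is doubly bonded to C7. Once O4-C5 is lost, the ring is open, and O4, C7, C8 and C5 stand in a chain. In the product `COC[C:8]([CH:7]=[O:4])=[C:5](C)C`, O4-C7 rises to a double bond, C7-C8 drops to a single bond and C8-C5 rises to a double bond. C5 keeps both methyl groups, C8 keeps the methoxymethyl group, and C7, with its hydrogen, becomes the carbon of a carbonyl group.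

The saddle point and the minima on both sides were optimised at B3LYP-D3(BJ)/def2-SVP. Every other level in this account is a single point on those geometries, with no new optimisation. How high is the barrier at the level of the optimisation, and how far does the number differ at the other levels? How far does the reaction energy differ? The setting, unless another is named: electronic energy, B3LYP-D3(BJ)/def2-SVP, the gas phase, with a barrier measured from the reactant at its lowest located minimum.

The shifts come first, each counted from the level of the optimisation. The first single point keeps the basis set of the optimisation: in electronic energy in the gas phase, the change from B3LYP-D3(BJ)/def2-SVP to B3LYP/def2-SVP//B3LYP-D3(BJ)/def2-SVP moves the barrier, counted from the reactant at its lowest located minimum, by 0.9 kcal/mol: the two values count as about the same. The second exchanges the basis set alone: in electronic energy in the gas phase, the change from B3LYP-D3(BJ)/def2-SVP to B3LYP-D3(BJ)/6-31G(d)//B3LYP-D3(BJ)/def2-SVP moves the barrier, counted from the reactant at its lowest located minimum, by 0.6 kcal/mol: the two values count as about the same. The remaining two single points bring other functionals and other basis sets. For the third, in electronic energy in the gas phase, the change from B3LYP-D3(BJ)/def2-SVP to ωB97M-V/def2-TZVP//B3LYP-D3(BJ)/def2-SVP raises the barrier, counted from the reactant at its lowest located minimum, by 4.0 kcal/mol. For the fourth, in electronic energy in the gas phase, the change from B3LYP-D3(BJ)/def2-SVP to ωB97X-D/6-311+G(d,p)//B3LYP-D3(BJ)/def2-SVP raises the barrier, counted from the reactant at its lowest located minimum, by 3.4 kcal/mol.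

With the shifts in place, the barriers themselves stand in the same order of levels. One set of structures, the saddle point and the minima on both sides as optimised at B3LYP-D3(BJ)/def2-SVP, gives a barrier in electronic energy above the reactant at its lowest located minimum in the gas phase of 23.6 kcal/mol at B3LYP-D3(BJ)/def2-SVP, 24.5 kcal/mol at B3LYP/def2-SVP, 23.0 kcal/mol at B3LYP-D3(BJ)/6-31G(d), 27.6 kcal/mol at ωB97M-V/def2-TZVP and 27.0 kcal/mol at ωB97X-D/6-311+G(d,p).

The reaction energies come last, taken between the reactant with its ring and the open-chain product. The level of the optimisation itself yields a -23.8 kcal/mol reaction energy at B3LYP-D3(BJ)/def2-SVP in the gas phase, in electronic energy, between the reactant and the product, each at its lowest located minimum. The first single point, on the same basis set, gives a -23.0 kcal/mol reaction energy at B3LYP/def2-SVP//B3LYP-D3(BJ)/def2-SVP in the gas phase, in electronic energy, between the reactant and the product, each at its lowest located minimum. The second, on the exchanged basis set, gives a -23.8 kcal/mol reaction energy at B3LYP-D3(BJ)/6-31G(d)//B3LYP-D3(BJ)/def2-SVP in the gas phase, in electronic energy, between the reactant and the product, each at its lowest located minimum. The third gives a -19.4 kcal/mol reaction energy at ωB97M-V/def2-TZVP//B3LYP-D3(BJ)/def2-SVP in the gas phase, in electronic energy, between the reactant and the product, each at its lowest located minimum, and the fourth gives a -20.6 kcal/mol reaction energy at ωB97X-D/6-311+G(d,p)//B3LYP-D3(BJ)/def2-SVP in the gas phase, in electronic energy, between the reactant and the product, each at its lowest located minimum.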